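Which bonds change when this bicyclic ester gives up its two-carbon bridge?

Take the drawing and read the groups around the reacting atoms: `COC(=O)[C:10]1=[C:9](c2ncco2)[C@H:3]2[CH:8]=[CH:6][C@@H:7]1[CH2:2][CH2:5]2>>COC(=O)[c:10]1[c:9](-c2ncco2)[cH:3][cH:8][cH:6][cH:7]1.[CH2:2]=[CH2:5]`. As drawn, from left to right, this step is a retro-Diels-Alder loss of an alkene from a bicyclooctadiene to an arene.

On the left stands one molecule, a bicyclic skeleton whose two bridgehead carbons, C3 and C7, each carry one hydrogen and are joined by three two-carbon bridges. The saturated bridge consists of two methylene carbons, with C5 bound to C3 and C2 bound to C7. The unsubstituted alkene bridge has one hydrogen on each carbon, with C8 bound to C3 and C6 bound to C7. The substituted alkene bridge holds both groups: C9, next to C3, carries an oxazole ring through the ring carbon between its nitrogen and oxygen, and C10, next to C7, carries a methyl ester group. On the right stand two molecules. One is ethene, made of C2 and C5. The other is a methyl benzoate with the oxazole ring on the neighbouring ring position; its benzene ring consists of C10, C9, C3, C8, C6 and C7, and the last four of these bear one hydrogen each. Two bonds break, C3-C5 and C7-C2. The product side holds no bond between atoms that were apart in the reactant. C2-C5 rises to a double bond. C3-C9, C3-C8, C10-C7 and C7-C6 gain double-bond character as bonds of the benzene ring. C9-C10 and C6-C8, each drawn double in the reactant, become bonds of that ring.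

Both levels are run on one set of geometries, from B3LYP-D3(BJ)/def2-SVP; reaction energies are differences between the separate, relaxed molecules of the two sides; the comparison is of electronic energies in the gas phase. For this step the calculation gives a reaction energy of 2.3 kcal/mol at B3LYP-D3(BJ)/def2-SVP and of 4.9 kcal/mol at ωB97M-V/def2-TZVP: the reaction energy shifts by +2.6 kcal/mol. For this class (149 counted steps), the same change of level shifts the reaction energy by +3.6 kcal/mol in the median, by +2.4 kcal/mol to +5.3 kcal/mol in eight of ten; this step, one of those counted, lies inside that span. As to a further step of the class, the estimate of the reaction energy at ωB97M-V/def2-TZVP is the value at B3LYP-D3(BJ)/def2-SVP plus 3.6 kcal/mol, give or take 1.7 kcal/mol, as far as that span reaches from the median; the margin is on the shift between the two levels alone, not on how accurate either level is. Worked on this step, 2.3 kcal/mol plus 3.6 kcal/mol makes 5.9 kcal/mol, where ωB97M-V/def2-TZVP gives 4.9 kcal/mol; 1.0 kcal/mol apart, inside the margin.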